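`[CH:1]#[N+:3][S-:4].CC[C:2](C1CC1)=[O:8]>>CC[C@:2]1(C2CC2)[S:4][N:3]=[CH:1][O:8]1`

`N#CC[C:1]#[N+:3][S-:4].CC[C:2](C1CC1)=[O:8]>>CC[C@@:2]1(C2CC2)[S:4][N:3]=[C:1](CC#N)[O:8]1`

The pair shown is made of two reactions of a single class: each time, from left to right as drawn, a 1,3-dipolar cycloaddition of a nitrile sulfide to a carbonyl group.

Single change between the two drawings: C1 carries a hydrogen in the hydrogen member and a cyanomethyl group in the cyanomethyl member. Left-hand side, each member: two separate molecules, a nitrile sulfide with the chain C1, N3, S4, and a ketone with ethyl and cyclopropyl groups on its carbonyl carbon C2 and O8 as its carbonyl oxygen. As drawn, N3 has a formal plus charge and S4 a formal minus charge. Right-hand side, each member: one neutral molecule with a five-membered ring, running C2, S4, N3, C1, O8 and back to C2. New on the right: C1-O8 and S4-C2, the two bonds that form. Gone: one bond of the triple C1-N3, which is drawn double in the ring, and one bond of O8-C2, which drops to a single bond. Where the changed group sits: directly on C1, an atom whose bonds change, on the left as the substituent of the nitrile carbon, on the right as the substituent of the ring carbon between O8 and N3. In the cyanomethyl member its methylene carbon is the atom bound to C1, and the cyano group stands on that methylene carbon.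

Gas phase and electronic energy are common to the four reaction energies; either member's reaction energy is a difference between the separate, relaxed molecules of the two sides: right-hand side less left-hand side; two reaction energies within 1.0 kcal/mol of each other are too close to call; otherwise the more negative one is named as the lower; the structures of reactants and products were optimised once, at B3LYP-D3(BJ)/def2-SVP, and both levels use them.

For the reaction energy at M06-2X/def2-TZVP the calculation returns -33.4 kcal/mol for the hydrogen member and -37.8 kcal/mol for the cyanomethyl member, so that the cyanomethyl member lies 4.4 kcal/mol lower.

The hydrogen member's reaction energy at ωB97M-V/def2-TZVP amounts to -37.3 kcal/mol, the cyanomethyl member's to -42.8 kcal/mol; the difference comes to 5.5 kcal/mol, and the lower value belongs to the cyanomethyl member.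

On paper, the cyanomethyl member's reaction forwards and the hydrogen member's backwards add up to an exchange, whose energy is the cyanomethyl member's reaction energy less the hydrogen member's.

As the level changes, the hydrogen member's reaction energy shifts by -3.9 kcal/mol, the cyanomethyl member's by -5.0 kcal/mol; that takes the difference from -4.4 kcal/mol to -5.5 kcal/mol: a change of 1.1 kcal/mol.

For this class the count runs over 38 pairs, which draw on 36 reactions: this change of level shifts a reaction energy by 4.0 kcal/mol and the difference within a pair by 0.7 kcal/mol, median sizes; in eight pairs out of ten the difference changes by at most 1.0 kcal/mol; a lower member can be named at M06-2X/def2-TZVP in 34 pairs: at ωB97M-V/def2-TZVP the same member is lower in 30, the other in none, and the call is too close in 4; the pairs counted for the class include this pair.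

For one more pair from the class, no correction is applied: the difference at M06-2X/def2-TZVP is taken over at ωB97M-V/def2-TZVP, and eight times out of ten that misses by 1.0 kcal/mol or less; in 30 of the 34 ranked pairs the lower member stays the same; for a single reaction energy the median shift is 4.0 kcal/mol: at least twice a difference's 0.7 kcal/mol; whether either level is right in itself, these counts do not say.

This pair: a change of 1.1 kcal/mol in the difference, outside the 1.0 kcal/mol that covers eight pairs in ten; and the cyanomethyl member keeps the lower reaction energy from M06-2X/def2-TZVP to ωB97M-V/def2-TZVP.

How often such an estimate holds was counted on some computed cases of the class; for further cases it may hold less often.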